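Student: How high is the barrier for this addition, and what does the number come to at each level of theory?

Tutor: Begin with the two molecules as drawn. In `[H]/[N:7]=[N:6]/C` the double bond N6-N7 carries a methyl group on N6 and a hydrogen on N7. In `O[C:1](O)=[O:2]` the carbon C1 holds two hydroxyl groups and is doubly bonded to O2. The product `C[N:6]1[NH:7][O:2][C:1]1(O)O` keeps the methyl group on N6, the hydrogen on N7 and both hydroxyl groups on C1. Two new bonds appear in it: N6-C1 forms and N7-O2 forms. C1-O2 drops to a single bond, and N6-N7 drops to a single bond as well. At the saddle point the reacting atoms N6, N7, O2 and C1 form a ring of four atoms.

The saddle point and the minima on both sides were optimised at B3LYP-D3(BJ)/def2-SVP; every other level is a single point on those geometries. How high does the saddle point lie above the two molecules? What does the dispersion term contribute, and what does a change of level do to the number?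

A word on conventions comes before any energy: what follows is electronic energy at B3LYP-D3(BJ)/def2-SVP in the gas phase wherever nothing else is named, with each barrier counted from the separated molecules. For the geometry's own level the calculation gives a barrier in electronic energy above the separated molecules at B3LYP-D3(BJ)/def2-SVP in the gas phase that comes to 63.3 kcal/mol. With the dispersion term left out, the same step has a barrier in electronic energy above the separated molecules at B3LYP/def2-SVP//B3LYP-D3(BJ)/def2-SVP in the gas phase that comes to 67.7 kcal/mol. The third level yields a barrier in electronic energy above the separated molecules at ωB97M-V/def2-TZVP//B3LYP-D3(BJ)/def2-SVP in the gas phase that comes to 67.5 kcal/mol.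

Now the shifts against the geometry's own level, in the same order. As for dispersion, at B3LYP-D3(BJ)/def2-SVP, in electronic energy, the D3(BJ) dispersion term lowers the barrier, counted from the separated molecules, by 4.5 kcal/mol. As for the third level, going from B3LYP-D3(BJ)/def2-SVP to ωB97M-V/def2-TZVP//B3LYP-D3(BJ)/def2-SVP, in electronic energy in the gas phase, raises the barrier, counted from the separated molecules, by 4.2 kcal/mol.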